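`c1cc[c:7](cc1)[C@H:9]1[N:6]([c:11]2[cH:3]cc3OCC(Nc3n2)=O)[CH2:8][C:5]([O:2][CH2:1]1)([CH3:4])[CH3:10]`

On both sides of this step every bond stays put: the fused pair of rings, the phenyl group on C9, the methyl groups on C5 and the link from N6 to C11 all come through intact. We put the molecule on the board: `c1cc[c:7](cc1)[C@H:9]1[N:6]([c:11]2[cH:3]cc3OCC(Nc3n2)=O)[CH2:8][C:5]([O:2][CH2:1]1)([CH3:4])[CH3:10]`. No bond forms or breaks: this is a morpholine ring leaving its chair. We read N6 as bonded to C11 of the fused rings, C9 as carrying the phenyl group, C5 as carrying both methyl groups, and O2 as bonded back to C5. The energies and coordinates stem from OrbMol v2, a neural network potential. In the chair, C4 on C5 is axial, C10 on C5 is equatorial and C7 on C9 is equatorial. A chair with an axial group need not be the lower of the ring's two chairs.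

The forecaster began from the unsubstituted parent ring as a baseline and reckoned that the oxygen and nitrogen in the ring softened the torsions enough to start both values a little lower. The chair did not look relaxed to the forecaster: N6 wanted to lie nearly flat towards the electron-poor fused ring, which pushed that ring into the equatorial phenyl C7 on C9 and towards C8, and the chair had to compromise by pyramidalising N6 or turning the aryl group. Axial methyl C4 on C5 also lay over the ring, facing the axial hydrogen on C1 and the axial side of N6, though the forecaster mistakenly thought that the short bonds to O2 kept that cost moderate, when in fact they bring the methyl closer to that hydrogen and raise the cost. A twist-boat seemed able to ease both troubles, and the forecaster therefore took the end form to be helped relative to the parent ring. The barrier looked less helped, because the transition state forced near-eclipsing around C9-C1 or C5-C8. Some of the starting strain still came free there, and the forecaster placed the barrier just under the parent value.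

The potential mimics ωB97M-V with def2-TZVPD. The two minima are a chair and a boat-like form. Counting starts at the starting form, in gas-phase electronic energy. We read off a climb of 8.2 kcal/mol to the saddle point. A single starting conformer stands behind the barrier. The step ends 4.5 kcal/mol above its start. The end form then sits behind a barrier of 3.7 kcal/mol for the way back. Turning to the nitrogen, we track the geometry: the sum of the three bond angles at N6 moves from about 350° through 347° at the transition state to about 345°. The twist about N6-C11 (zero when flat) is about 45° in the transition structure. The ring's puckering amplitude is 0.55 Å in the chair, 0.55 Å in the transition state and 0.74 Å in the boat-like form. Now we set the forecast's figures on the board beside these. For the barrier the guess stood at 9.5 kcal/mol, 1.3 kcal/mol too high. The guess for the end minus the start, 4.0 kcal/mol, lay 0.5 kcal/mol too low. The step stops short of the other chair, which was left out.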